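Read as drawn, `[O-:3][N+:7]#[C:9]Br` carries a bromine atom on C9, the carbon end of the chain of C9, N7 and O3, with the formal positive charge on N7 and the formal negative charge on O3. In `[CH2:6]=[C:8](C)NC(C)=O`, C8 bears a methyl group and the nitrogen of an acetamido group, while C6 is a methylene end carrying two hydrogens. The reaction as drawn is `Br[C:9]#[N+:7][O-:3].CC(=O)N[C:8](C)=[CH2:6]>>CC(=O)N[C@:8]1(C)[O:3][N:7]=[C:9](Br)[CH2:6]1`. Two bonds form, C9-C6 and O3-C8, while C6-C8 drops to a single bond and N7-C9 drops from a triple to a double bond. The product `CC(=O)N[C@@:8]1(C)[CH2:6][C:9](Br)=[N:7][O:3]1` has a five-membered ring of C8, O3, N7, C9 and C6, with the bromine still on C9 and both the methyl group and the amide nitrogen on C8.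

The step drawn here, read from left to right, is a 1,3-dipolar cycloaddition of a nitrile oxide to an alkene.

The saddle point and the minima on both sides were optimised at B3LYP-D3(BJ)/def2-SVP, and each further level in this discussion is a single point on those geometries. Two questions stand open. How high is the barrier at the level of the geometry, and how far does the number differ from one level to the next?

The level is B3LYP-D3(BJ)/def2-SVP in the gas phase, the energies are given in electronic energy and a barrier is counted from the complex of the two partners, unless something else is named. On that footing the calculation has a 12.6 kcal/mol barrier above the complex of the two partners, in electronic energy at B3LYP-D3(BJ)/def2-SVP in the gas phase. The two ends of this path are separated by a -42.3 kcal/mol reaction energy between the minima at the two ends of the path, in electronic energy at B3LYP-D3(BJ)/def2-SVP in the gas phase.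

Three further levels come next, and they share one basis set. The first of these yields a 10.5 kcal/mol barrier above the complex of the two partners, in electronic energy at B3LYP/6-31G(d)//B3LYP-D3(BJ)/def2-SVP in the gas phase. Beside that barrier stands a -48.1 kcal/mol reaction energy between the minima at the two ends of the path, in electronic energy at B3LYP/6-31G(d)//B3LYP-D3(BJ)/def2-SVP in the gas phase. With B3LYP-D3(BJ)/def2-SVP as the reference, B3LYP/6-31G(d)//B3LYP-D3(BJ)/def2-SVP gives a barrier, counted from the complex of the two partners, that is 2.1 kcal/mol lower, in electronic energy in the gas phase.

The second of the three has a 10.4 kcal/mol barrier above the complex of the two partners, in electronic energy at B3LYP-D3(BJ)/6-31G(d)//B3LYP-D3(BJ)/def2-SVP in the gas phase. Its counterpart for the whole step is a -48.2 kcal/mol reaction energy between the minima at the two ends of the path, in electronic energy at B3LYP-D3(BJ)/6-31G(d)//B3LYP-D3(BJ)/def2-SVP in the gas phase. With B3LYP-D3(BJ)/def2-SVP as the reference, B3LYP-D3(BJ)/6-31G(d)//B3LYP-D3(BJ)/def2-SVP gives a barrier, counted from the complex of the two partners, that is 2.2 kcal/mol lower, in electronic energy in the gas phase.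

The third level of the group brings a 16.3 kcal/mol barrier above the complex of the two partners, in electronic energy at M06-2X/6-31G(d)//B3LYP-D3(BJ)/def2-SVP in the gas phase. For the whole step it has a -55.1 kcal/mol reaction energy between the minima at the two ends of the path, in electronic energy at M06-2X/6-31G(d)//B3LYP-D3(BJ)/def2-SVP in the gas phase. With B3LYP-D3(BJ)/def2-SVP as the reference, M06-2X/6-31G(d)//B3LYP-D3(BJ)/def2-SVP gives a barrier, counted from the complex of the two partners, that is 3.7 kcal/mol higher, in electronic energy in the gas phase.

Two levels remain, and they share a basis set of their own. The calculation with the first of them arrives at a 12.4 kcal/mol barrier above the complex of the two partners, in electronic energy at PBE0-D3(BJ)/def2-TZVP//B3LYP-D3(BJ)/def2-SVP in the gas phase. The step as a whole then comes to a -49.5 kcal/mol reaction energy between the minima at the two ends of the path, in electronic energy at PBE0-D3(BJ)/def2-TZVP//B3LYP-D3(BJ)/def2-SVP in the gas phase. With B3LYP-D3(BJ)/def2-SVP as the reference, PBE0-D3(BJ)/def2-TZVP//B3LYP-D3(BJ)/def2-SVP moves the barrier, counted from the complex of the two partners, by no more than 0.2 kcal/mol, in electronic energy in the gas phase: the two values count as about the same.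

The last level of the series returns a 16.6 kcal/mol barrier above the complex of the two partners, in electronic energy at ωB97X-D/def2-TZVP//B3LYP-D3(BJ)/def2-SVP in the gas phase. Its figure for the two ends of the path is a -47.7 kcal/mol reaction energy between the minima at the two ends of the path, in electronic energy at ωB97X-D/def2-TZVP//B3LYP-D3(BJ)/def2-SVP in the gas phase. With B3LYP-D3(BJ)/def2-SVP as the reference, ωB97X-D/def2-TZVP//B3LYP-D3(BJ)/def2-SVP gives a barrier, counted from the complex of the two partners, that is 4.0 kcal/mol higher, in electronic energy in the gas phase.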